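Which bonds have to break, and which have to change, in `CCC(=O)[C:7]1=[C:4](Cl)[CH2:1][C:3](=[O:8])[CH2:6]1>>CCC(=O)[C:7]([C:4](Cl)=[CH2:1])=[CH2:6].[C-:3]#[O+:8]`? Take the two that go: C1-C3 and C6-C3 both break, and C3 leaves with O8. What happens to the rest of the ring? C1-C4 rises to a double bond, C7-C6 rises to a double bond, and C4-C7 drops to a single bond. C3-O8 ends as the triple bond of `[C-]#[O+]`. No bond forms between atoms that were apart in the reactant.

Now read the reactant once more. `CCC(=O)[C:7]1=[C:4](Cl)[CH2:1][C:3](=[O:8])[CH2:6]1` is a five-membered ring of C1, C3, C6, C7 and C4, with C3 as the ring's ketone carbon between the two methylene carbons C1 and C6. Chlorine is bonded to C4, and the side-chain ketone is bonded to C7 through its carbonyl carbon. Open the ring at C3 and the four remaining ring carbons form a chain, C1 to C4 to C7 to C6: the diene `C=C(Cl)C(=C)C(=O)CC`, with the chlorine and the side chain still in place.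

As drawn, from left to right, this step is a cheletropic loss of carbon monoxide from a cyclic ketone to a diene.

The saddle point and the minima on both sides were optimised at B3LYP-D3(BJ)/def2-SVP in the gas phase. What is open? How high does the saddle point stand above the reactant, how much energy lies between the two sides, and how far do those numbers differ from level to level? The other levels are single points on exactly these structures.

Energies are given in electronic energy at B3LYP-D3(BJ)/def2-SVP in the gas phase, unless something else is named, and a barrier is counted from the reactant at its lowest located minimum. Take the level of the geometry to begin with. The calculation gives a barrier of 56.6 kcal/mol in electronic energy above the reactant at its lowest located minimum at B3LYP-D3(BJ)/def2-SVP in the gas phase. And the two sides? Between them lies a reaction energy of 34.2 kcal/mol in electronic energy between the separate, relaxed molecules of the two sides at B3LYP-D3(BJ)/def2-SVP in the gas phase.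

Now a second level on the same structures. What does the barrier come to here? You find a barrier of 57.5 kcal/mol in electronic energy above the reactant at its lowest located minimum at M06-2X/6-31G(d)//B3LYP-D3(BJ)/def2-SVP in the gas phase. For the two sides, the step has a reaction energy of 31.9 kcal/mol in electronic energy between the separate, relaxed molecules of the two sides at M06-2X/6-31G(d)//B3LYP-D3(BJ)/def2-SVP in the gas phase. Set against B3LYP-D3(BJ)/def2-SVP, M06-2X/6-31G(d)//B3LYP-D3(BJ)/def2-SVP moves the barrier, counted from the reactant at its lowest located minimum, by 0.9 kcal/mol, which counts as about the same, both in electronic energy in the gas phase.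

Last comes a third level, again on the same structures. How high is the saddle point now? This single point yields a barrier of 60.9 kcal/mol in electronic energy above the reactant at its lowest located minimum at ωB97X-D/def2-TZVP//B3LYP-D3(BJ)/def2-SVP in the gas phase. The two sides come out with a reaction energy of 31.1 kcal/mol in electronic energy between the separate, relaxed molecules of the two sides at ωB97X-D/def2-TZVP//B3LYP-D3(BJ)/def2-SVP in the gas phase. Set against B3LYP-D3(BJ)/def2-SVP, ωB97X-D/def2-TZVP//B3LYP-D3(BJ)/def2-SVP raises the barrier, counted from the reactant at its lowest located minimum, by 4.3 kcal/mol, both in electronic energy in the gas phase.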